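Two new bonds have to be made in `C[C:4](Cl)=[C:3]=O.C1C[CH:5]=[CH:9]O1>>C[C@@:4]1(Cl)[C:3](=O)[C@H:9]2OCC[C@@H:5]12`: C4-C5 and C3-C9. As drawn, from left to right, this step is a [2+2] cycloaddition of a ketene with an alkene to a cyclobutanone. On the left stands a ketene in which C3 is double-bonded to its oxygen and to C4, and C4 bears a methyl group and a chlorine atom. Its partner is dihydrofuran, a five-membered cyclic ether with one double bond in the ring. In that molecule the double bond links C5 and C9; C9 is bonded to the ring oxygen, C5 to a ring methylene group, and each of the two carries one hydrogen. On the right stands one bicyclic molecule. Its four-membered ring is the cyclobutanone, its five-membered ring is a saturated cyclic ether, and the two rings share one bond. The new bond C4-C5 joins the ketene carbon with the chlorine atom to the ring carbon next to the methylene group, and the new bond C3-C9 joins the carbonyl carbon to the ring carbon next to the oxygen. C4-C3 drops to a single bond, and C9-C5 drops to a single bond and is the bond shared by the two rings. No pair of atoms bonded on the left is separated on the right. The product is drawn with a defined configuration at C4, C5 and C9. The geometries come from B3LYP-D3(BJ)/def2-SVP and stay the same at both levels; the energies are electronic, in the gas phase; each reaction energy is taken between the separate, relaxed molecules of the two sides. This step's reaction energy reads -27.4 kcal/mol at M06-2X/def2-TZVP and -30.6 kcal/mol at ωB97M-V/def2-TZVP, a shift of -3.2 kcal/mol. For this class (85 counted steps), the median shift is -2.9 kcal/mol and eight of ten fall between -3.6 kcal/mol and -2.5 kcal/mol; among those counted, this step lies inside that span. For a further step in this class, the class's rule gives that step's reaction energy at ωB97M-V/def2-TZVP as the one at M06-2X/def2-TZVP less 2.9 kcal/mol, with a margin of 0.7 kcal/mol (how far that span reaches from its median); what the margin covers is the shift's spread among the counted steps, not the error of either level. For this step the rule yields -27.4 kcal/mol less 2.9 kcal/mol, that is -30.3 kcal/mol, against -30.6 kcal/mol at ωB97M-V/def2-TZVP; the difference, 0.3 kcal/mol, is inside the margin.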